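The bonds to be made in `CC(=O)[N-:3][N+:7](C)=[CH2:1].CS[C:5]#[C:6]C>>CS[C:5]1=[C:6](C)[N:3](C(C)=O)[N:7](C)[CH2:1]1` are C1-C5 and N3-C6; none is broken outright, while C1-N7 drops to a single bond and the triple bond C5-C6 drops to a double bond. As drawn, from left to right, this step is a 1,3-dipolar cycloaddition of an azomethine imine to an alkyne. The azomethine imine `CC(=O)[N-:3][N+:7](C)=[CH2:1]` has a chain of three atoms: C1 is a methylene end, double-bonded to N7, which bears a methyl group and the formal positive charge; N7 is also bonded to N3, which bears an acetyl group and the formal negative charge. The alkyne `CS[C:5]#[C:6]C` carries a methylthio group on C5 and a methyl group on C6. The methylene end of the azomethine imine is joined to the sulfur-bearing carbon, and the acetylated nitrogen to the methyl-bearing carbon. The product `CS[C:5]1=[C:6](C)[N:3](C(C)=O)[N:7](C)[CH2:1]1` contains a new five-membered ring of C1, C5, C6, N3 and N7, and N3 and N7 now carry no formal charge. Gas phase, electronic energies, barriers from the separated molecules; the geometries come from B3LYP-D3(BJ)/def2-SVP. This step's barrier is 5.7 kcal/mol at B3LYP-D3(BJ)/def2-SVP and 9.0 kcal/mol at B3LYP-D3(BJ)/def2-TZVP: it moves by +3.3 kcal/mol. Over 54 steps of the class, computed alike, that change has a median of +3.3 kcal/mol; its middle eight tenths run from +2.9 kcal/mol to +4.3 kcal/mol: this step lies inside that span. For a next step of this class computed alike, add the class's median to its barrier at B3LYP-D3(BJ)/def2-SVP and allow 1.0 kcal/mol either way for the barrier at B3LYP-D3(BJ)/def2-TZVP: in the class itself that held for eight of ten or more of the steps. Left as it stands, this step's 5.7 kcal/mol at B3LYP-D3(BJ)/def2-SVP lies 3.3 kcal/mol from its barrier at B3LYP-D3(BJ)/def2-TZVP; once the median is added the distance is 0.0 kcal/mol (the sum: 9.0 kcal/mol): within the allowance. This step is one of the 54 steps counted.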